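`[Pd:6]<-1(<-[CH:5](C#N)=[CH2:3]1)([c:2]1c(C(=O)Nc2nc3c(s2)ccc(c3)C(=O)O)[nH]c(c1Cl)C)([Br:1])<-[C:4]1N(C)C(=C(N1C)C)C`

I start with what stays put on both sides of the step. The pyrrole ring keeps its chloride, its methyl group and its amide. The amide nitrogen stays on the benzothiazole ring, and that ring keeps its carboxylic acid. The cyano group stays on C5. Pd6 keeps Br1 and C4 as well. The action sits around the alkene and the ring carbon C2.

Here is the step: `[Pd:6]<-1(<-[CH:5](C#N)=[CH2:3]1)([c:2]1c(C(=O)Nc2nc3c(s2)ccc(c3)C(=O)O)[nH]c(c1Cl)C)([Br:1])<-[C:4]1N(C)C(=C(N1C)C)C>>[Pd:6]1<-2(<-[C:4]3N(C(=C(C)N3C)C)C)(<-[c:2]3(c(c(C)[nH][c]23C(=O)Nc2nc3cc(C(=O)O)ccc3s2)Cl)[CH2:3][C@H:5]1C#N)[Br:1]`. The step is the shift of an aryl carbon from palladium to a bound alkene. In the drawing C2-C3 forms while Pd6-C3 breaks, Pd6-C2 loosens and C5-C3 drops from a double to a single bond. OrbMol v2 (a neural network potential) gave both energies and geometries. Now I read the metal. At the start Pd6 holds a tetramethyl imidazolylidene carbene and bromide. C4 lies between the carbene ring's nitrogens. C2 belongs to the pyrrole ring, between the carbon bearing the chloride and the carbon bearing the amide. The alkene is C5 and C3. C3 has only hydrogens, and C5 has a hydrogen and the cyano group. At the start C2 stands across Pd6 from Br1, at the end C5 from C4; rearranged forms were left out. At the start the alkene already lies near the plane of the other ligands, and the cost of turning it from an upright form is not counted. After the step, C3 links C2 to C5, and C5 holds Pd6. The ring that moved stays on Pd6 at the end, side-on through C2 and its neighbour.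

The forecaster saw the structures, the type of step, the method and a remark on the start, and no number. The forecaster took the palladium for neutral and square planar, with the alkene opposite the strongly donating carbene, which loosened its hold and readied it for insertion. It judged the cyano group to make the alkene a good acceptor and the electron-rich pyrrole ring a good migrating group. It reasoned that attack at the unsubstituted end C3 placed palladium on C5, where the cyano group helped the new metal-carbon bond. Against this it weighed a neutral bromide-bearing centre, less electrophilic than a cationic one, and the chloride and amide flanking C2, which added crowding yet also unsettled the start by forcing the ring upright. It settled on a moderate barrier. It pictured a cyclic saddle in which the migrating ring kept its pi system in contact with the metal, with the new bond still well short of bonded and Pd6-C2 stretched only a little. It also reasoned that the new sigma bond paid off overall, though the weak contact left at the ipso carbon limited the gain.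

Now the calculation. Where does the forming bond stand? C2-C3 is 2.77 Å before the step, 1.94 Å at the saddle point and 1.51 Å after the step. For C2-C3 in the transition state the forecast came to 2.05 Å, 0.11 Å too long. Next I follow the ring's hold on the metal. Pd6-C2 runs from 2.04 Å before the step to 2.11 Å in the transition state. On Pd6-C2 at the saddle point the forecaster named 2.14 Å, which is 0.03 Å too long. Now the alkene. Before the step Pd6-C3 is 2.33 Å, at the transition state 2.42 Å, after the step 2.76 Å. At the saddle point Pd6-C5 is 2.11 Å, after the step 2.08 Å. C5-C3 measures 1.44 Å in the transition structure, against 1.36 Å before the step and 1.54 Å after the step. Then the spectators. Before the step Pd6-Br1 is 2.50 Å, at the transition state 2.44 Å, after the step 2.42 Å. Pd6-C4 measures 2.04 Å at the transition state, against 2.00 Å before the step and 2.06 Å after the step. At the saddle point the angle C4-Pd6-Br1 comes to 89°; it is 85° before the step and 90° after the step.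

OrbMol v2 imitates ωB97M-V/def2-TZVPD; a small network trained at this level on similar steps corrected its electronic energies. What does the climb cost? The scale is gas-phase electronic energy, from the first minimum, unless said otherwise. I read a climb of 15.0 kcal/mol in electronic energy to the saddle point. One starting conformer lies behind the barrier. The forecast of 16.0 kcal/mol for the barrier in electronic energy was 1.0 kcal/mol too high. Then the far side of the step. The step ends 7.7 kcal/mol below its start in electronic energy. On end minus start in electronic energy the forecaster said -13.0 kcal/mol, which is 5.3 kcal/mol too low. That leaves 22.7 kcal/mol in electronic energy for the reverse step. I also note a free energy barrier of 14.9 kcal/mol at 298 K and one atmosphere (low modes treated after Grimme). In free energy at 298 K, end minus start is -8.1 kcal/mol. Thermal terms come from the potential without the correction.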